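Exam question: follow the step `CC[C:2]#[N+:7][N-:8]C.FC[C:9]#[CH:5]>>CC[c:2]1[n:7][n:8](C)[c:9](CF)[cH:5]1` along its path and state how high its barrier is.

Answer: the ring in which the bonds change has five atoms: C2, N7, N8, C9 and C5. Three of them come from the nitrile imine `CC[C:2]#[N+:7][N-:8]C` and two from the alkyne `[CH:5]#[C:9]CF`. In the nitrile imine, C2 carries the ethyl group and is triply bonded to N7. N7 bears the formal positive charge and has no substituent of its own, and N8 bears the formal negative charge and a methyl group. In the alkyne, C5 is the terminal carbon with its hydrogen. C9 is triply bonded to C5 and carries the fluoromethyl group. Two bonds form, C2-C5 and N8-C9, and the ring of `CC[c:2]1[cH:5][c:9](CF)[n:8](C)[n:7]1` closes. In that drawn ring, C2 keeps the ethyl group and has N7 and C5 as neighbours, N8 keeps its methyl group and has N7 and C9 as neighbours, and C5 keeps its hydrogen. The product as drawn carries no formal charge. N7-N8, C2-N7 and C5-C9 are the other three bonds of the ring.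

The step drawn here, read from left to right, is a 1,3-dipolar cycloaddition of a nitrile imine to an alkyne.

Unless something else is named, barriers are counted from the complex of the two partners and given in electronic energy, in the gas phase, at B3LYP-D3(BJ)/def2-SVP. Charges are IAO charges and bond orders are Wiberg bond orders in the IAO basis.

The bonds to look at along the path are C2-C5 and N8-C9. The point at 2% of the stretch of the path in which the bonds change has an electronic energy at B3LYP-D3(BJ)/def2-SVP in the gas phase of 5.2 kcal/mol above the complex of the two partners, with 2.58 Å for C2-C5 (bond order 0.08), 2.69 Å for N8-C9 (0.06).

Where does the transition state lie? 19% of the stretch of the path in which the bonds change lies before the transition state.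

How high does it stand? The calculation gives a barrier of 7.0 kcal/mol at B3LYP-D3(BJ)/def2-SVP in the gas phase, in electronic energy, above the complex of the two partners. Beside it stands a barrier of 8.7 kcal/mol at ωB97M-V/def2-TZVP//B3LYP-D3(BJ)/def2-SVP in the gas phase, in electronic energy, above the complex of the two partners.

How far have the two forming bonds come at the transition state? At the transition state the two forming bonds stand, on average, at 14% of their change in bond order; under 40% counts as early and over 60% as late, so it is early; the per cent of the stretch measures something else, the place on the way.

Along the path the bonds change in one stage.

The atoms to return to are C2 and C5 on one side of the ring and N8 and C9 on the other. The point at 52% of the stretch of the path in which the bonds change has an electronic energy at B3LYP-D3(BJ)/def2-SVP in the gas phase of 14.6 kcal/mol below the complex of the two partners, with 1.75 Å for C2-C5 (bond order 0.82), 2.20 Å for N8-C9 (0.54).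

The point at 52% of that stretch is not the path's end: its energy stands 91.0 kcal/mol above the minimum at the product end of the path.

In the calculation, the step as a whole has a -105.6 kcal/mol reaction energy at B3LYP-D3(BJ)/def2-SVP in the gas phase, in electronic energy, between the minima at the two ends of the path.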